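Start with the ring of five reacting atoms at the saddle point, and keep your eye on it as you read the reaction as drawn: `CC(C)[S@@:5](=[O:8])[S:3][CH2:2]c1cccc(F)c1>>CC(C)[S:5][OH:8].Fc1cccc([CH:2]=[S:3])c1`. As drawn, from left to right, this step is a syn elimination of a thiosulfinate over five centres, giving a thiocarbonyl compound and a sulfenic acid. Which atoms make up that ring? You count C2, S3, S5, O8 and H2. What do you have on the left? The reactant `CC(C)[S@@:5](=[O:8])[S:3][CH2:2]c1cccc(F)c1` is one molecule with S3 and S5 bonded to each other. S5 is a stereocentre as drawn, and it bears an isopropyl group and the oxygen O8. S3 is joined to C2, and C2 bears two hydrogens, H2 among them, and a meta-fluorophenyl ring. What changes? The C2-H2 bond breaks, the H2-O8 bond forms, and the S3-S5 bond breaks. C2-S3 rises to a double bond, and S5-O8 drops to a single bond. And on the right? In `CC(C)[S:5][OH:8]`, S5 bears the isopropyl group and O8, and O8 now bears the former H2. In `Fc1cccc([CH:2]=[S:3])c1`, C2 bears the ring, one hydrogen and the doubly bonded S3. The two barriers told here count from the reactant at its lowest located minimum; in this class one molecule passes through the saddle point; all at B3LYP-D3(BJ)/def2-SVP in the gas phase, the geometries and harmonic frequencies too. A barrier with zero-point energy is the electronic barrier plus the change in the energy that vibrations retain at absolute zero. A barrier of 12.1 kcal/mol with zero-point energy stands beside this step's electronic barrier of 15.5 kcal/mol: the correction is -3.4 kcal/mol. The corrections of 96 counted steps of the class have a median of -3.5 kcal/mol; four fifths lie from -3.9 kcal/mol to -3.3 kcal/mol; the step told here lies inside that range. Take 3.5 kcal/mol off a further step's electronic barrier to estimate its barrier with zero-point energy; of the class's counted steps at least four in five lay within the margin, 0.4 kcal/mol. Tried on this step: 15.5 kcal/mol with 3.5 kcal/mol taken off comes to 12.0 kcal/mol; the calculation gives 12.1 kcal/mol: 0.1 kcal/mol off, inside the margin. The def2-SVP basis is too small for the bonds of oxidised sulfur. This step's electronic barrier is better taken from ωB97M-V/def2-TZVP, which on the same geometries gives 26.3 kcal/mol.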